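`C[N-:5][N+:2]#[C:3]C(F)(F)F.COB(OC)[C:1]#[CH:6]`

Notes to self, for later. The forecaster thought of the trifluoromethyl group on C3 at once: that group should pull electron density out of the three-atom unit and leave C3 the more electrophilic end.

As drawn, from left to right, this step is a 1,3-dipolar cycloaddition of a nitrile imine to an alkyne.

Partner A is `C[N-:5][N+:2]#[C:3]C(F)(F)F`, which bears N2, C3 and N5, and partner B is `[CH:6]#[C:1]B(OC)OC`, which bears C1 and C6.

Reading the drawings: in partner A, C3 is triple-bonded to N2, N2 carries the formal plus charge, and N5 carries the formal minus charge and the methyl group. In partner B, C1 and C6 are joined by a triple bond, the boron group stands on C1, and C6 carries a hydrogen. Neither drawing has a ring yet. Two bonds form, C3-C6 and N5-C1, and a five-membered ring closes; going round, it holds C1, N5, N2, C3 and C6. N2 gains no new partner atom. The boron group stays outside the ring on C1, the trifluoromethyl group stays outside it on C3, and the methyl group stays on N5.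

The forecaster reasoned that the empty orbital on boron would polarize the triple bond of partner B. It expected C6 to act as the better donor toward C3, and it expected C1 to pair with the nucleophilic N5, but it had the polarization backwards: the empty orbital on boron makes C6 the electrophilic end of the alkyne. The forecaster concluded that this supposed complementary polarization should leave the C3-C6 distance clearly shorter than the N5-C1 distance at the saddle. The forecaster judged partner A reactive and cheap to distort, and it judged partner B well matched to it. It expected that match to keep the barrier above the complex of the two partners within bounds. The forecaster reasoned that the linear alkyne would have to bend strongly toward the ring, and that forming two bonds to the linear partner A would cost distortion as well. It concluded that the saddle should sit at intermediate bond lengths, so the transition state should be central.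

Now the calculation. The path has a single stage.

Geometry comes next, one forming bond at a time. The saddle point has C3-C6 at 2.28 Å at the transition state. The forecast of 2.20 Å for C3-C6 was 0.08 Å too short, which counts as a hit.

On the nitrogen side the saddle point has N5-C1 at 2.65 Å. The forecast of 2.48 Å for N5-C1 was 0.17 Å too short.

For scale, the closed ring has C3-C6 at 1.41 Å at the product end of the path and N5-C1 at 1.38 Å.

How far have the bonds come? By bond order is meant the Wiberg bond order in the IAO basis, by charge the IAO charge, at B3LYP-D3(BJ)/def2-SVP. The saddle point has C3-C6 with a bond order of 0.23 at the transition state and N5-C1 with a bond order of 0.11. Inside the old multiple-bond framework it has N2-N5 with a bond order of 1.55, C3-N2 with a bond order of 2.02 and C6-C1 with a bond order of 2.65. C3-C6 has made 17% of its change in bond order, and N5-C1 has made 9% of its change in bond order. Along the path N5-C1 lags behind C3-C6. The two forming bonds have made 13% of their change in bond order on average at the transition state, and the two bonds carry a synchronicity of 0.69 at the transition state. The blind forecast that the transition state would be central does not hold: the transition state is early.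

Next, the orbitals of the separate partners. Partner A has the HOMO of partner A at -7.0 eV at B3LYP-D3(BJ)/def2-SVP and the LUMO of partner A at -1.4 eV at B3LYP-D3(BJ)/def2-SVP. Partner B has the HOMO of partner B at -7.7 eV at B3LYP-D3(BJ)/def2-SVP and the LUMO of partner B at -0.5 eV at B3LYP-D3(BJ)/def2-SVP. Between the two partners lie a gap of 6.5 eV from the HOMO of partner A to the LUMO of partner B at B3LYP-D3(BJ)/def2-SVP and a gap of 6.3 eV from the HOMO of partner B to the LUMO of partner A at B3LYP-D3(BJ)/def2-SVP.

Energy comes last. Energies are given in electronic energy at ωB97M-V/def2-TZVP//B3LYP-D3(BJ)/def2-SVP in the gas phase, unless something else is named, and a barrier is counted from the complex of the two partners. The two ends of the path are separated by a reaction energy of -109.6 kcal/mol in electronic energy between the minima at the two ends of the path at ωB97M-V/def2-TZVP//B3LYP-D3(BJ)/def2-SVP in the gas phase.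

The effect of the medium goes down here, for reference. Going from the gas phase to the SMD (solvation model based on density) continuum model of toluene at B3LYP-D3(BJ)/def2-SVP, in electronic energy, raises the barrier, counted from the complex of the two partners, by 1.2 kcal/mol. Going from the gas phase to the SMD (solvation model based on density) continuum model of acetonitrile at B3LYP-D3(BJ)/def2-SVP, in electronic energy, raises the barrier, counted from the complex of the two partners, by 2.2 kcal/mol.

Then the height of the saddle itself. On the geometries optimised at B3LYP-D3(BJ)/def2-SVP, the saddle point's and those of the minima on both sides, the barrier in electronic energy above the complex of the two partners in the gas phase comes to 6.1 kcal/mol at B3LYP-D3(BJ)/def2-SVP, 6.0 kcal/mol at B3LYP/6-31G(d), 9.2 kcal/mol at M06-2X/def2-TZVP, 8.0 kcal/mol at ωB97X-D/def2-SVP and 8.0 kcal/mol at ωB97M-V/def2-TZVP. The blind forecast of 11.5 kcal/mol for the barrier in electronic energy above the complex of the two partners at ωB97M-V/def2-TZVP//B3LYP-D3(BJ)/def2-SVP in the gas phase was 3.5 kcal/mol too high.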